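`C/[CH:4]=[CH:3]/[CH2:1][N+:6](C)(C)[O-:9]`

The forecaster pictured the anionic oxygen O9 swinging round to the far end of the allyl unit within a ring of five reacting atoms. The drawn structures show what has to happen. In `C/[CH:4]=[CH:3]/[CH2:1][N+:6](C)(C)[O-:9]` the nitrogen N6 carries two methyl groups, the oxygen O9 and the methylene carbon C1. In `C[C@@H:4]([CH:3]=[CH2:1])[O:9][N:6](C)C` O9 is joined to C4. The bond C4-O9 forms, and the bond C1-N6 breaks. C4-C3 drops to a single bond, and C3-C1 rises to a double bond.

How long would the two partial bonds be at the transition state? The forecaster reasoned that the positive charge on nitrogen should leave the carbon-nitrogen bond weakened and polarized. It thought that the neighbouring oxygen would act as a strong internal nucleophile and would assist the cleavage. The methyl group on C4 was expected to hold the incoming oxygen off somewhat, so the forecaster expected the new bond to be the longer of the two.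

Where on the path would the saddle point lie? The forecaster argued that a charge-separated starting material should give a neutral product with a stronger bond in place of a weak one. It expected the step to release much energy, and it concluded that the transition state would be early.

How high would the barrier be? The forecaster reasoned that rearrangements of this kind should go with mild warming, and it guessed its barrier from that.

Now the geometry from the calculation. The breaking bond starts with C1-N6 measuring 1.55 Å at the reactant end of the path. The saddle point shows 2.19 Å for C4-O9 and 2.13 Å for C1-N6 at the transition state. The new bond ends with C4-O9 measuring 1.43 Å at the product end of the path.

How far has each bond changed at that point? A word on terms: by bond order is meant the Wiberg bond order in the IAO basis, by charge the IAO charge, at B3LYP-D3(BJ)/def2-SVP. The calculation gives a bond order of 0.29 for C4-O9 at the transition state and a bond order of 0.36 for C1-N6. Within the allyl unit it gives a bond order of 1.42 for C3-C1 and a bond order of 1.51 for C4-C3. As shares of the whole change, C4-O9 stands at 29% of its change in bond order, and C1-N6 stands at 58% of its change in bond order. As for the sequence, at the transition state, C1-N6 is further along than C4-O9. Over both bonds, the two forming and breaking bonds have made 44% of their change in bond order on average at the transition state.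

What happens to the charges of the oxygen and the nitrogen? The calculation has O9 with a charge of -0.71 e at the reactant end of the path and N6 with a charge of 0.29 e. At the saddle point it has O9 with a charge of -0.49 e at the transition state and N6 with a charge of 0.16 e.

The energies remain. As a convention, energies are given in electronic energy at ωB97M-V/def2-TZVP//B3LYP-D3(BJ)/def2-SVP in the gas phase, unless something else is named, and a barrier is counted from the minimum at the reactant end of the path. The calculation gives a 19.4 kcal/mol barrier in electronic energy above the minimum at the reactant end of the path at ωB97M-V/def2-TZVP//B3LYP-D3(BJ)/def2-SVP in the gas phase. For the whole step it gives a reaction energy of -14.0 kcal/mol in electronic energy between the minima at the two ends of the path at ωB97M-V/def2-TZVP//B3LYP-D3(BJ)/def2-SVP in the gas phase.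

The guesses can now be taken one at a time. On the forming bond, the blind forecast of 2.20 Å for C4-O9 at the transition state came out 0.01 Å too long, which counts as a hit. On the breaking bond, the forecast of 2.05 Å for C1-N6 came out 0.08 Å too short, which counts as a hit. On the place of the saddle point, the blind forecast that the transition state would be early does not hold: this is a central transition state. On the height of the climb, the blind forecast of 22.0 kcal/mol for the barrier in electronic energy above the minimum at the reactant end of the path at ωB97M-V/def2-TZVP//B3LYP-D3(BJ)/def2-SVP in the gas phase came out 2.6 kcal/mol too high.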